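`C[c:1]1[n:7][n:3][n:6](-c2cccc(-c3ccc(F)cc3)c2)[n:4]1`

C1-N7 and N6-N3 are the two bonds that have to break in `C[c:1]1[n:7][n:3][n:6](-c2cccc(-c3ccc(F)cc3)c2)[n:4]1>>C[C:1]#[N+:4][N-:6]c1cccc(-c2ccc(F)cc2)c1.[N:7]#[N:3]`. The step drawn here, read from left to right, is a loss of dinitrogen from a 2-substituted tetrazole to a nitrile imine.

What stands on the left? One molecule, the tetrazole `C[c:1]1[n:7][n:3][n:6](-c2cccc(-c3ccc(F)cc3)c2)[n:4]1`. Its five-membered ring holds one carbon and four nitrogens. Read from the carbon, the ring runs C1, N7, N3, N6, N4 and closes back on C1.

What stands on the right? Two molecules. One is the nitrile imine `C[C:1]#[N+:4][N-:6]c1cccc(-c2ccc(F)cc2)c1`, an open chain of C1, N4 and N6. The other is dinitrogen, `[N:7]#[N:3]`, made of N3 and N7.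

Which bonds are new, and which are gone? No pair of atoms on the right is joined by a bond that lacks a counterpart in the ring on the left. The loss of C1-N7 and N6-N3 cuts the ring in two places and divides its five atoms into a unit of three and a unit of two. In the product chain, C1-N4 is drawn as a triple bond, and N4 bears a formal positive charge while N6 bears a formal negative one. N3-N7 is drawn as a triple bond in dinitrogen.

What sits at the reacting atoms? C1 carries a methyl group. N6 carries a phenyl ring, and that ring bears, meta to N6, a second phenyl ring with a fluorine para to the link between the two rings. N3, N4 and N7 carry no substituent.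

The energies are electronic, in the gas phase; both levels are run on one set of geometries, from B3LYP-D3(BJ)/def2-SVP; by reaction energy is meant the difference between the separate, relaxed molecules of the two sides. This step's reaction energy is 17.9 kcal/mol at B3LYP/def2-SVP and 21.6 kcal/mol at B3LYP-D3(BJ)/def2-SVP: a shift of +3.7 kcal/mol. Within the class, over 274 counted steps, shifts run from +2.9 kcal/mol to +4.3 kcal/mol in eight cases of ten, with a median of +3.6 kcal/mol; this step is among those counted and lies inside that span. On a further step of the class, the reaction energy at B3LYP-D3(BJ)/def2-SVP is estimated as the one at B3LYP/def2-SVP plus 3.6 kcal/mol; the margin is 0.7 kcal/mol (how far the span above reaches from its median); what the margin covers is the shift's spread among the counted steps, not the error of either level. This step by the rule: 17.9 kcal/mol plus 3.6 kcal/mol comes to 21.5 kcal/mol; the calculation at B3LYP-D3(BJ)/def2-SVP has 21.6 kcal/mol, a gap of 0.1 kcal/mol, inside the margin.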